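Start with the groups on the reacting atoms, and read them off the reaction as drawn: `[H]/N=[CH:3]\[O:1][CH:6]1C[CH2:7]1>>[H]/N=[CH:3]\[CH2:7]C[CH:6]=[O:1]`. In this step a carbon-carbon bond forms, a carbon-carbon bond breaks, a carbon-oxygen bond breaks and a carbon-oxygen single bond becomes a double bond; the steps of its class, steps that start from one molecule, taken from two public data sets and computed anew, all share this pattern of bonds between the same elements. Membership goes by the changing bonds and by which of them share an atom, not by what else the molecule bears; the largest member has 10 non-hydrogen atoms. What do you have on the left? You have one molecule built around a ring of three carbons, and O1 sits on the ring carbon C6. What does C6 carry besides O1? It carries one hydrogen and two ring neighbours: C7, a methylene end, and one further methylene carbon. And what stands on the other side of O1? That is C3, which bears one hydrogen and a double bond to a nitrogen, and this nitrogen bears a hydrogen of its own. Which bonds change, then? C7-C3 forms, joining the methylene end to the carbon on the nitrogen. C6-C7 breaks, and the ring of three carbons opens. C3-O1 breaks, and C6-O1 rises to a double bond. At the saddle point, C3, O1, C6 and C7 form a ring of four atoms. What is new in the product? You now have an open chain: C3 bears C7 in place of O1, and C6 with O1 is an aldehyde group at the end of the chain, two methylene carbons away from C3. The geometries come from B3LYP-D3(BJ)/def2-SVP; the barriers, electronic energies in the gas phase, count from the minimum at the reactant end of the path. -1.6 kcal/mol: by so much this step's barrier moves from M06-2X/def2-TZVP, 80.2 kcal/mol, to ωB97M-V/def2-TZVP, 78.6 kcal/mol. The class's own record, 107 steps computed alike: a median move of -1.2 kcal/mol, eight of ten from -2.2 kcal/mol to 0.0 kcal/mol: this step lies inside that span. To estimate the barrier at ωB97M-V/def2-TZVP of a next step computed alike, take its barrier at M06-2X/def2-TZVP, add the median of the class and keep 1.2 kcal/mol as allowance; eight of ten or more of the counted steps lay inside. This step's own barriers, 80.2 kcal/mol at M06-2X/def2-TZVP and 78.6 kcal/mol at ωB97M-V/def2-TZVP, differ by 1.6 kcal/mol; the class's median added gives a sum of 79.0 kcal/mol, 0.4 kcal/mol away: within the allowance. This step is itself among the 107 steps counted.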